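`[H]/[C-:2]=[O+:1]\[H].C=[C:5](O)[O:4]CC>>C=[C:5](O)[CH:2]([O:4]CC)[OH:1]`

Which bond has come furthest at the transition state: the new bond from the carbene carbon to the ethoxy oxygen, the new carbon-carbon bond, or the breaking bond between the alkene carbon and the ethoxy oxygen?

A small hydroxy-bearing carbene meets an alkene whose inner carbon bears a hydroxyl group and an ethoxy group. C2-C5 forms, C2-O4 forms, C5-O4 breaks.

As to the two molecules, partner A is `[H]/[C-:2]=[O+:1]\[H]`, which bears O1 and C2, and partner B is `C=[C:5](O)[O:4]CC`, which bears O4 and C5. In the calculation, where the path begins, the two partners lie side by side in one complex.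

Reactant end of the path, transition state, product end: in that order, the Wiberg orders (IAO basis, at B3LYP-D3(BJ)/def2-SVP) of the bonds that change: C2-C5 0.00, 0.47, 0.96; C2-O4 0.08, 0.55, 0.95; C5-O4 1.00, 0.70, 0.03; C2-O1 1.50, 1.22, 0.98.

O4 is the ethoxy oxygen, C2 the carbon of the small molecule, and C5 the alkene carbon that also bears the hydroxyl group; of the bonds that form or break, C2-O4, which forms, has come furthest at the transition state, 54% of its change in bond order, and C5-O4, which breaks, least, 31%.

C2-C5 makes up 53% of the stretching of the three forming and breaking bonds in the transition state's imaginary mode (518i cm-1): the largest share.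

The C5-O4 bond lies inside the alkene molecule, and to reach its shape at the transition state partner B needs 23.5 kcal/mol of electronic energy and partner A 6.3 kcal/mol at B3LYP-D3(BJ)/def2-SVP in the gas phase: the larger part of the distortion is partner B's. Between the two bent molecules the calculation finds an electronic interaction energy of -10.3 kcal/mol between the two distorted partners at the transition state at B3LYP-D3(BJ)/def2-SVP in the gas phase.

The IAO charges on the labelled atoms, at B3LYP-D3(BJ)/def2-SVP, in e, again at the reactant end of the path, the transition state and the product end: O1 -0.31, -0.42, -0.52; C2 -0.05, 0.01, 0.27; C5 0.40, 0.40, 0.20; O4 -0.35, -0.29, -0.40.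

O1 is the hydroxyl oxygen of the small molecule; it is bonded to C2 and sits next to the C2-O4 bond, at its carbon end. In the computed charges, on the way to the transition state O1 has become more negative by 0.11 e: the largest such shift among the labelled atoms.

For each molecule taken whole, with C2 on one side and C5 on the other, neither partner's net charge reaches 0.05 e at the transition state.

For the insertion of C2 into the bond of the ethoxy group, the computed climb is a barrier of 24.1 kcal/mol in electronic energy above the separated molecules at ωB97M-V/def2-TZVP//B3LYP-D3(BJ)/def2-SVP in the gas phase.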